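`C=C[C:8]#[N+:5][O-:2].CC/[CH:3]=[CH:9]/[N+](=O)[O-]>>C=C[C:8]1=[N:5][O:2][C@@H:9]([N+](=O)[O-])[C@@H:3]1CC`

`C=C[C:8]#[N+:5][O-:2].CO/[CH:3]=[CH:9]/[N+](=O)[O-]>>C=C[C:8]1=[N:5][O:2][C@H:9]([N+](=O)[O-])[C@H:3]1OC`

The two reactions shown share their class: either one, taken from left to right as drawn, is a 1,3-dipolar cycloaddition of a nitrile oxide to an alkene.

One group separates the two drawings: the ethyl member carries an ethyl group on C3 of the alkene, and the methoxy member carries a methoxy group on that same carbon, bound through its oxygen. Two molecules stand on the left-hand side of each reaction. One is common to both members: a nitrile oxide with a vinyl group on C8, its chain running C8, N5, O2, with a triple bond C8-N5, a positive charge on N5 and a negative charge on O2. The other is the alkene, with C3 double-bonded to C9 and a nitro group on C9. One molecule stands on the right-hand side: a five-membered ring of C8, N5, O2, C9 and C3. It has two bonds that the left-hand side lacks, C8-C3 and O2-C9. C3-C9 drops to a single bond, C8-N5 is a double bond there, and the charges on N5 and O2 are gone. No atom leaves. The changed group sits directly on C3, an atom whose bonds change, on both sides: on an alkene carbon on the left, on a ring carbon next to C8 and C9 on the right.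

Reaction energies are ranked with their signs, the more negative being the lower, and not ranked at 1.0 kcal/mol or less apart; the structures of reactants and products were optimised once, at B3LYP-D3(BJ)/def2-SVP, and both levels use them; neither the kind of energy nor the medium changes: each number is an electronic reaction energy in the gas phase; either member's reaction energy is a difference between the separate, relaxed molecules of the two sides: right-hand side less left-hand side.

The reaction energies at B3LYP-D3(BJ)/def2-SVP are -42.5 kcal/mol (the ethyl member) and -34.9 kcal/mol (the methoxy member), so that the ethyl member lies 7.6 kcal/mol lower.

The ethyl member has a reaction energy of -38.2 kcal/mol at B3LYP-D3(BJ)/def2-TZVP, the methoxy member one of -30.8 kcal/mol: a difference of 7.4 kcal/mol, and the ethyl member lies lower.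

Subtracting the ethyl member's reaction energy from the methoxy member's gives the energy of a formal exchange: the methoxy member's reaction forwards, the ethyl member's backwards.

From B3LYP-D3(BJ)/def2-SVP to B3LYP-D3(BJ)/def2-TZVP, +4.3 kcal/mol is the shift of the ethyl member's reaction energy and +4.1 kcal/mol that of the methoxy member's; the difference between the two changes by 0.2 kcal/mol, from +7.6 kcal/mol to +7.4 kcal/mol.

Within the class (865 counted pairs from 961 reactions), 0.5 kcal/mol is the median size of a difference's change, 4.4 kcal/mol that of a reaction energy's shift; in eight pairs out of ten the change is 0.9 kcal/mol or less; ranking is possible at B3LYP-D3(BJ)/def2-SVP for 624 pairs: at B3LYP-D3(BJ)/def2-TZVP the ranking comes out the same in 541, opposite in none, too close to call in 83; that count includes this pair.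

On a further pair from this class, the difference at B3LYP-D3(BJ)/def2-TZVP can be put equal to the one at B3LYP-D3(BJ)/def2-SVP, a rule that is off by 0.9 kcal/mol or less eight times out of ten; in 541 of the 624 ranked pairs the lower member stays the same; single reaction energies are shifted at least twice as much, 4.4 kcal/mol against 0.5 kcal/mol in the median; whether either level is right in itself, these counts do not say.

The rule, applied to this pair, misses by 0.2 kcal/mol, within the 0.9 kcal/mol allowed; and the ethyl member keeps the lower reaction energy from B3LYP-D3(BJ)/def2-SVP to B3LYP-D3(BJ)/def2-TZVP.

How often such an estimate holds was counted on some computed cases of the class; for further cases it may hold less often.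

On the same geometries the more reliable ωB97M-V/def2-TZVP gives reaction energies of -50.4 kcal/mol for the ethyl member and -43.5 kcal/mol for the methoxy member.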